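`C/[N+:9]([CH2-:6])=[CH:4]/C#N.CO[CH:1]=[CH2:8]`

A cyano group sits on C4 and a methoxy group on C1 in the reaction as drawn: `C/[N+:9]([CH2-:6])=[CH:4]/C#N.CO[CH:1]=[CH2:8]>>CO[C@H:1]1[C@H:4](C#N)[N:9](C)[CH2:6][CH2:8]1`. The step drawn here, read from left to right, is a 1,3-dipolar cycloaddition of an azomethine ylide to an alkene.

Which molecule is the ylide, and what does it carry? The ylide is `[CH2-:6]/[N+:9](C)=[CH:4]\C#N`. Its reacting atoms form the chain C4, N9, C6. N9 bears a methyl group and the formal positive charge, and a double bond joins it to C4. C4 carries one hydrogen and the cyano group. C6, at the other end of the chain, is a methylene carbon with the formal negative charge, joined to N9 by a single bond.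

What is the alkene? It is `[CH2:8]=[CH:1]OC`, methyl vinyl ether. Its double bond joins C1 and C8. C1 carries one hydrogen and the oxygen of the methoxy group, and C8 is a terminal methylene carbon with two hydrogens.

Which bonds change between these atoms? Two bonds form. C4-C1 links the carbon bearing the cyano group to the carbon bearing the methoxy group, and C6-C8 links the two methylene ends. C1-C8 and C4-N9 each drop to a single bond.

What is new in the product? The product is `CO[C@@H:1]1[CH2:8][CH2:6][N:9](C)[C@H:4]1C#N`, a pyrrolidine with a five-membered ring of C1, C4, N9, C6 and C8. Neither N9 nor C6 has a formal charge now, and N9 is an amine nitrogen that keeps its methyl group. C6 and C8 are adjacent methylene members of the ring. C1 and C4 are stereocentres, each bearing one hydrogen beside its methoxy or cyano group.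

Barriers from the complex of the two partners, in electronic energy, in the gas phase, on geometries optimised at B3LYP-D3(BJ)/def2-SVP. Counted from the separated molecules this step's barrier at B3LYP-D3(BJ)/def2-SVP is 0.4 kcal/mol: the two first bind to a complex 6.1 kcal/mol below them, and it is from that complex that the climb to the saddle point starts; so the barriers here count from it. Keep basis-set superposition in mind: with a double-zeta basis, partners that sit close use each other's basis functions, so the complex and the saddle point both come out a few kcal/mol too low relative to the separated molecules.

+1.5 kcal/mol: by so much this step's barrier moves from B3LYP-D3(BJ)/def2-SVP, 6.5 kcal/mol, to B3LYP-D3(BJ)/def2-TZVP, 8.0 kcal/mol. The 308 steps of its class computed alike show +1.4 kcal/mol in the median for that change, eight of ten between +0.8 kcal/mol and +1.9 kcal/mol: this step lies inside that span. The barrier at B3LYP-D3(BJ)/def2-SVP with the class's median added came within 0.6 kcal/mol of the barrier at B3LYP-D3(BJ)/def2-TZVP in eight of ten or more of these steps: allow for as much on a next step of the class. For this step too the sum came within the allowance: 7.9 kcal/mol, 0.1 kcal/mol from its barrier at B3LYP-D3(BJ)/def2-TZVP; taken as it is, the barrier at B3LYP-D3(BJ)/def2-SVP misses that at B3LYP-D3(BJ)/def2-TZVP by 1.5 kcal/mol; this step is one of the 308 steps counted.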